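`[CH:7]#[N+:1][S-:4].C[C:9](C)=[CH:5]c1c(F)c(F)c(F)c(F)c1F>>C[C:9]1(C)[S:4][N:1]=[CH:7][C@@H:5]1c1c(F)c(F)c(F)c(F)c1F`

`[CH:7]#[N+:1][S-:4].C[C:9](C)=[CH:5]c1cccnc1>>C[C:9]1(C)[S:4][N:1]=[CH:7][C@@H:5]1c1cccnc1`

The two reactions shown share their class: either one, taken from left to right as drawn, is a 1,3-dipolar cycloaddition of a nitrile sulfide to an alkene.

The single change between the two reactions is the group on C5: a pentafluorophenyl ring in the pentafluorophenyl member, a 3-pyridyl ring in the 3-pyridyl member. The left-hand side of each reaction holds two molecules. One is the nitrile sulfide, common to both members: a chain of C7, N1 and S4, with one hydrogen on C7, a triple bond between C7 and N1, a formal positive charge on N1 and a formal negative charge on S4. The other is an alkene with a double bond between C5 and C9, two methyl groups on C9, and one hydrogen and the varied group on C5. The right-hand side of each reaction holds one molecule, a five-membered ring of S4, N1, C7, C5 and C9 that carries neither formal charge. Two bonds form, C7-C5 and S4-C9. C5-C9 drops to a single bond, and C7-N1 is drawn as a double bond on the right-hand side. No bond is drawn as broken. On both sides the varied group stands directly on C5, an atom whose bonds change; on the right-hand side C5 is a ring atom bonded to C7 and C9. The five fluorine atoms of the pentafluorophenyl member sit on the other five carbons of their ring, away from the atoms whose bonds change. The ring nitrogen of the 3-pyridyl member is separated by one ring carbon from the carbon attached to C5.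

The four numbers rest on the structures optimised at B3LYP-D3(BJ)/def2-SVP; which member has the lower, that is the more negative, reaction energy is said only for differences above 1.0 kcal/mol; only the level changes; the reaction energies stay electronic and in the gas phase; a reaction energy is, for both members, the difference between the separate, relaxed molecules of the two sides, left-hand side subtracted from right-hand side.

At B3LYP-D3(BJ)/def2-SVP, -43.1 kcal/mol is computed as the reaction energy of the pentafluorophenyl member, -44.2 kcal/mol as that of the 3-pyridyl member: a difference of 1.1 kcal/mol, and the 3-pyridyl member lies lower.

The reaction energies at B3LYP-D3(BJ)/def2-TZVP are -38.8 kcal/mol (the pentafluorophenyl member) and -40.9 kcal/mol (the 3-pyridyl member); the two differ by 2.1 kcal/mol, with the 3-pyridyl member the lower.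

The difference, the 3-pyridyl member's reaction energy less the pentafluorophenyl member's, is itself a reaction energy: that of a formal exchange, the 3-pyridyl member's reaction run forwards and the pentafluorophenyl member's run backwards.

As the level changes, the pentafluorophenyl member's reaction energy shifts by +4.3 kcal/mol, the 3-pyridyl member's by +3.3 kcal/mol; the difference between the two changes by 1.0 kcal/mol, from -1.1 kcal/mol to -2.1 kcal/mol.

For 1,131 pairs from 621 reactions of the class, the median sizes are 3.6 kcal/mol for the shift of a reaction energy and 0.5 kcal/mol for the change of a difference; in eight pairs out of ten the change stays at 1.1 kcal/mol or less; a lower member is named at B3LYP-D3(BJ)/def2-SVP in 879 pairs; at B3LYP-D3(BJ)/def2-TZVP that member stays lower in 820, gives way in none, and the call is too close in 59; that count includes this pair.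

For one more pair from the class, estimate the difference at B3LYP-D3(BJ)/def2-TZVP by the one at B3LYP-D3(BJ)/def2-SVP; eight times out of ten the two lie within 1.1 kcal/mol; in 820 of the 879 ranked pairs the lower member stays the same; single reaction energies are shifted at least twice as much, 3.6 kcal/mol against 0.5 kcal/mol in the median; agreement between the two settings is counted; the accuracy of either level is a separate matter.

The rule, applied to this pair, misses by 1.0 kcal/mol, within the 1.1 kcal/mol allowed; the ranking is the same both times: the 3-pyridyl member lies lower at B3LYP-D3(BJ)/def2-SVP and at B3LYP-D3(BJ)/def2-TZVP.

How often such an estimate holds was counted on some computed cases of the class; for further cases it may hold less often.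

On the same geometries the more reliable ωB97M-V/def2-TZVP gives reaction energies of -49.6 kcal/mol for the pentafluorophenyl member and -51.8 kcal/mol for the 3-pyridyl member.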